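Which bonds change in this reaction, and what margin do I keep on the barrier of a further one like it?

Let us read the groups at the reacting atoms off the reaction as drawn: `c1cc[c:2]([O:9]/[CH:3]=[N:4]/C2CCC2)cc1>>c1cc[c:2]([N:4](C2CCC2)[CH:3]=[O:9])cc1`. As drawn, from left to right, this step is a Chapman rearrangement.

On the left stands one neutral molecule with a phenyl ring at one end and a cyclobutyl group at the other. C2 is the ring carbon that carries the oxygen O9, and the five other carbons of the phenyl ring each carry one hydrogen and no further substituent. O9 has two neighbours, C2 and C3, each joined by a single bond. C3 carries one hydrogen, its single bond to O9 and its double bond to N4. N4 has two neighbours: C3 and the cyclobutyl group. That group is a saturated ring of four carbon atoms. Its bonds are the same on both sides of the arrow, and so are those of the phenyl ring. O9 and C3 are the two atoms that stand between C2 and N4 in the chain as drawn.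

Both sides hold the same atoms, with one molecule on each side and no formal charge on either. The phenyl ring changes its partner atom: C2-O9 breaks, and the new bond C2-N4 forms. The links at C3 change as well: O9-C3 rises to a double bond, and C3-N4 drops to a single bond. C3 keeps its hydrogen. What is new in the product is a formamide unit: N4 now bears the phenyl ring, the cyclobutyl group and C3, and O9 is a carbonyl oxygen bound to C3 alone.

B3LYP-D3(BJ)/def2-SVP, gas phase, for energies, geometries and harmonic frequencies alike; in this class one molecule passes through the saddle point, and both barriers count from the reactant at its lowest located minimum. Zero-point energy is what a molecule's vibrations keep at absolute zero; a barrier takes in its change from starting point to saddle point. 44.9 kcal/mol in electronic energy, 43.0 kcal/mol with zero-point energy: a correction of -1.9 kcal/mol. 127 reactions of the class are counted: their median correction is -1.7 kcal/mol, and four of five run from -1.9 kcal/mol to -1.4 kcal/mol. Taking 1.7 kcal/mol off the electronic barrier of each of these reactions gave the one with zero-point energy to within 0.3 kcal/mol in at least four cases in five: the margin to keep. 44.9 kcal/mol less 1.7 kcal/mol leaves 43.2 kcal/mol; computed: 43.0 kcal/mol; the gap, 0.2 kcal/mol, lies inside the margin.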